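Note to self, on what "the barrier" means for one saddle point. Bonds to track in `Fc1c(F)c(F)c([C:3]#[C:7][CH2:4][B:9]2OCCO2)c(F)c1F.[CH2:2]=[O:1]>>Fc1c(F)c(F)c([C:3](=[C:7]=[CH2:4])[CH2:2][O:1][B:9]2OCCO2)c(F)c1F`: C3-C2 and B9-O1 form, C4-B9 breaks. Also from the drawing: C7-C4 rises to a double bond, C3-C7 drops from a triple to a double bond and O1-C2 drops to a single bond. C3 carries the ring with five fluorines, and B9 sits in a five-membered ring with two oxygens. Walking C3, C2, O1, B9, C4, C7 and back to C3 closes a loop of six atoms. As drawn, from left to right, this step is a propargylboration of an aldehyde, in which the far end of the triple bond takes the carbonyl carbon over a ring of six.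

One saddle point, several correct numbers. How high is it? Which kind of energy is being quoted, and where does the count start? Those need settling each time I copy a barrier down.

My default for these notes: what follows is electronic energy at ωB97M-V/def2-TZVP on geometries from B3LYP-D3(BJ)/def2-SVP in the gas phase, with each barrier counted from the separated molecules, wherever nothing else is named. On that footing the saddle point has a barrier of 4.6 kcal/mol at ωB97M-V/def2-TZVP//B3LYP-D3(BJ)/def2-SVP in the gas phase, in electronic energy, above the separated molecules.

Now through the kinds of energy, one at a time. With zero-point energy included, the step has a barrier of 7.1 kcal/mol at ωB97M-V/def2-TZVP//B3LYP-D3(BJ)/def2-SVP in the gas phase, in electronic energy with zero-point energy, above the separated molecules. The enthalpy version is a barrier of 5.3 kcal/mol at ωB97M-V/def2-TZVP//B3LYP-D3(BJ)/def2-SVP in the gas phase, in enthalpy, above the separated molecules. The next quantity is the one a rate expression takes in: the cost of reaching the transition state from its starting point at a chosen temperature and standard state. Free energy comes in as a barrier of 21.8 kcal/mol at ωB97M-V/def2-TZVP//B3LYP-D3(BJ)/def2-SVP in the gas phase, in free energy (harmonic, 1 atm), above the separated molecules. Grimme's handling of the low modes gives a barrier of 20.5 kcal/mol at ωB97M-V/def2-TZVP//B3LYP-D3(BJ)/def2-SVP in the gas phase, in free energy (low modes after Grimme, 1 atm), above the separated molecules. The other standard state brings a barrier of 19.9 kcal/mol at ωB97M-V/def2-TZVP//B3LYP-D3(BJ)/def2-SVP in the gas phase, in free energy (harmonic, 1 M), above the separated molecules. With both changes in place, the step has a barrier of 18.6 kcal/mol at ωB97M-V/def2-TZVP//B3LYP-D3(BJ)/def2-SVP in the gas phase, in free energy (low modes after Grimme, 1 M), above the separated molecules.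

So far every count starts from the separated molecules. Two partners offer a second zero: the complex they form. Counted from that complex, the saddle point stands at a barrier of 12.6 kcal/mol at ωB97M-V/def2-TZVP//B3LYP-D3(BJ)/def2-SVP in the gas phase, in electronic energy, above the complex of the two partners. The free-energy counterpart is a barrier of 16.3 kcal/mol at ωB97M-V/def2-TZVP//B3LYP-D3(BJ)/def2-SVP in the gas phase, in free energy (low modes after Grimme, 1 M), above the complex of the two partners. How far apart do the two zeros lie? Counted from the complex of the two partners the barrier in electronic energy at B3LYP-D3(BJ)/def2-SVP in the gas phase is 10.9 kcal/mol higher than counted from the separated molecules. One caution: in a basis of this size each partner borrows the other's basis functions once the two are close, which lowers the complex and the transition state by a few kcal/mol against the separated molecules (basis-set superposition).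

Where does the step lead? The step ends at a reaction energy of -35.3 kcal/mol at B3LYP-D3(BJ)/def2-SVP in the gas phase, in electronic energy, between the minima at the two ends of the path. The step shows a reaction energy of -35.9 kcal/mol at ωB97M-V/def2-TZVP//B3LYP-D3(BJ)/def2-SVP in the gas phase, in electronic energy, between the minima at the two ends of the path.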